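The ring of `C[Si:4](C)(C)[C@@H:8]1[CH:9]=[CH:5][CH:3]=[C:2]1F` has five carbon atoms. C8 is its one saturated member and carries the trimethylsilyl group and a hydrogen. On one side of C8 stands C2, which bears the fluorine; on the other stands C9, which bears a hydrogen.

What changes in the step `C[Si:4](C)(C)[C@@H:8]1[CH:9]=[CH:5][CH:3]=[C:2]1F>>C[Si:4](C)(C)[C@H:9]1[CH:8]=[C:2](F)[CH:3]=[CH:5]1`? The bond Si4-C8 breaks and the new bond Si4-C9 forms. The ring bonds change as well: C9-C5 drops to a single bond and C3-C2 drops to a single bond, while C8-C2 rises to a double bond and C5-C3 rises to a double bond. The fluorine stays on C2. In `C[Si:4](C)(C)[C@@H:9]1[CH:5]=[CH:3][C:2](F)=[CH:8]1` the saturated member of the ring is C9, and C8 stands between it and C2.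

Where does the geometry come from? The saddle point and the minima on both sides were optimised at B3LYP-D3(BJ)/def2-SVP, and every other level is a single point on those geometries. Three questions are open. How high is the barrier at that level? What do the other levels give for this same saddle point? And how far does each of them stand from the geometry's own level?

The level is B3LYP-D3(BJ)/def2-SVP in the gas phase and the energies are given in electronic energy, unless something else is named; a barrier is counted from the reactant at its lowest located minimum. The passage of silicon from C8 to C9 takes a 16.8 kcal/mol barrier in electronic energy above the reactant at its lowest located minimum at B3LYP-D3(BJ)/def2-SVP in the gas phase.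

What of the other levels? One single point on these structures gives a 14.5 kcal/mol barrier in electronic energy above the reactant at its lowest located minimum at M06-2X/6-31G(d)//B3LYP-D3(BJ)/def2-SVP in the gas phase. A second yields a 13.6 kcal/mol barrier in electronic energy above the reactant at its lowest located minimum at PBE0-D3(BJ)/def2-TZVP//B3LYP-D3(BJ)/def2-SVP in the gas phase. The last two levels share one functional and differ in basis set. One of them gives a 16.9 kcal/mol barrier in electronic energy above the reactant at its lowest located minimum at ωB97X-D/def2-SVP//B3LYP-D3(BJ)/def2-SVP in the gas phase. The other gives a 16.7 kcal/mol barrier in electronic energy above the reactant at its lowest located minimum at ωB97X-D/6-311+G(d,p)//B3LYP-D3(BJ)/def2-SVP in the gas phase.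

How do the two ends of the step stand against each other? For `C[Si](C)(C)[C@@H]1C=CC=C1F` and `C[Si](C)(C)[C@@H]1C=CC(F)=C1` the calculation has a 0.3 kcal/mol reaction energy in electronic energy between the separate, relaxed molecules of the two sides at B3LYP-D3(BJ)/def2-SVP in the gas phase. The first pair of single points gives a 0.2 kcal/mol reaction energy in electronic energy between the separate, relaxed molecules of the two sides at M06-2X/6-31G(d)//B3LYP-D3(BJ)/def2-SVP in the gas phase and a -0.8 kcal/mol reaction energy in electronic energy between the separate, relaxed molecules of the two sides at PBE0-D3(BJ)/def2-TZVP//B3LYP-D3(BJ)/def2-SVP in the gas phase. The last pair gives a 0.2 kcal/mol reaction energy in electronic energy between the separate, relaxed molecules of the two sides at ωB97X-D/def2-SVP//B3LYP-D3(BJ)/def2-SVP in the gas phase and a -0.7 kcal/mol reaction energy in electronic energy between the separate, relaxed molecules of the two sides at ωB97X-D/6-311+G(d,p)//B3LYP-D3(BJ)/def2-SVP in the gas phase.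

How far, then, does each level stand from the geometry's own? Take them in the same order. In electronic energy in the gas phase, the change from B3LYP-D3(BJ)/def2-SVP to M06-2X/6-31G(d)//B3LYP-D3(BJ)/def2-SVP lowers the barrier, counted from the reactant at its lowest located minimum, by 2.2 kcal/mol. For the second level, in electronic energy in the gas phase, the change from B3LYP-D3(BJ)/def2-SVP to PBE0-D3(BJ)/def2-TZVP//B3LYP-D3(BJ)/def2-SVP lowers the barrier, counted from the reactant at its lowest located minimum, by 3.2 kcal/mol. The pair that shares one functional comes at the end. In electronic energy in the gas phase, the change from B3LYP-D3(BJ)/def2-SVP to ωB97X-D/def2-SVP//B3LYP-D3(BJ)/def2-SVP moves the barrier, counted from the reactant at its lowest located minimum, by 0.1 kcal/mol, which counts as about the same. Its partner with the other basis set remains: in electronic energy in the gas phase, the change from B3LYP-D3(BJ)/def2-SVP to ωB97X-D/6-311+G(d,p)//B3LYP-D3(BJ)/def2-SVP moves the barrier, counted from the reactant at its lowest located minimum, by 0.1 kcal/mol, which counts as about the same.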